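What could the forecaster see, and what not? It had the drawn structures, the list of bonds that change, and the method and medium that were to be used. It saw no number from the calculation.

What do the structures show? The reactant is `C[O:8]/[C:2](C)=[N:1]/[CH3:3]`. In it N1 carries the methyl carbon C3 and is doubly bonded to C2, and C2 carries O8, which bears a methyl group of its own. The products are `C[O:8][CH3:3]` and `C[C:2]#[N:1]`. Between these pictures O8-C3 forms, N1-C3 breaks and O8-C2 breaks. The reacting atoms C3, N1, C2 and O8 make a ring of four atoms at the transition state.

How high did the forecaster think the barrier would be? The forecaster reasoned that handing a saturated carbon across a ring of four atoms is costly in itself. It pictured the methyl carbon sitting between nitrogen and oxygen with its hydrogens flattened, and it thought the angles at C2 would be badly squeezed. It saw no orbital-allowed way for such a shift, so it expected a barrier above those of ordinary pericyclic steps. The forecaster judged the other two methyl groups to be spectators that would help only weakly.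

What lengths did it expect at the transition state? The forecaster thought that O8-C2 should be stretched but not severed, since it expected the nitrile to build up as the oxygen leaves. For O8-C3 it expected a long contact, with the methyl carbon about equally distant from N1 and O8.

Where did it place the transition state? The forecaster reasoned that the bond changes would be balanced and that the two sides would lie close in energy, so it expected a central transition state.

On what footing do the calculated numbers stand?

The energies at B97-D3/def2-mSVP are electronic energies in the gas phase, each side as the set optimised it, the molecules of a side together as one complex: the energies and the saddle point come from the data set of Grambow, Pattanaik and Green, which checked that the motion of the imaginary mode fits the bonds that change and reports no path followed down from the saddle point. Ours, at B3LYP-D3(BJ)/def2-SVP on the set's geometries, are the bond orders (Wiberg, IAO basis), the IAO charges and any energy named at that level.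

What does the saddle point look like? The calculation gives 1.99 Å for O8-C3 and 2.34 Å for N1-C3 and 1.56 Å for O8-C2 at the transition state. The methyl carbon thus lies nearer O8 than N1, whereas the forecaster had expected about equal distances. For reference, the same geometries show N1-C3 measuring 1.46 Å in the reactant and O8-C2 measuring 1.36 Å. The new bond is found with O8-C3 measuring 1.42 Å in the products' complex.

How far has each bond come? In bond orders the calculation gives a bond order of 0.45 for O8-C3 at the transition state, and the bond order of O8-C2 at the transition state, 0.68, is larger than that of N1-C3, 0.40. The bond between carbon and nitrogen inside the ring shows a bond order of 2.21 for C2-N1 at the transition state. As shares of the whole change: O8-C3 has made 45% of its change in bond order, N1-C3 has made 61% of its change in bond order, and O8-C2 has made 36% of its change in bond order. On the mean: on average the three forming and breaking bonds stand at 47% of their change in bond order. The calculation also gives a synchronicity of 0.85 at the transition state and a single imaginary frequency of 592i cm-1.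

Where does the charge sit? On the methyl carbon the calculation puts -0.27 e on C3 in the reactant and -0.22 e on C3 at the transition state. On the nitrogen it puts -0.36 e on N1 in the reactant and -0.43 e on N1 at the transition state.

How high is the barrier? The calculation gives a barrier above the reactant that comes to 85.2 kcal/mol. For the step as a whole it gives a reaction energy that comes to 11.7 kcal/mol. At this level the calculation puts the products' complex further above the reactant than the guess of "close in energy" suggested. For the way back it gives a reverse barrier above the products' complex that comes to 73.6 kcal/mol.

What does the second method give on the same geometries? It gives a barrier above the reactant at B3LYP-D3(BJ)/def2-SVP//B97-D3/def2-mSVP that comes to 95.7 kcal/mol.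

What became of each item of the forecast? On the new bond: the blind forecast of 2.05 Å for O8-C3 at the transition state was 0.06 Å too long, which counts as a hit. On the bond from oxygen to C2: the forecast of 1.80 Å for O8-C2 was 0.24 Å too long. On the place of the saddle point: the blind forecast that the transition state would be central holds: this is a central transition state. On the height: the blind forecast of 58.0 kcal/mol for the barrier was 27.2 kcal/mol too low.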